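Start with the drawing: `[N-:3]=[N+:8]=[O:1].O=[N+]([O-])[C:5]1=[CH:6]CCCC1>>O=[N+]([O-])[C@:5]12CCCC[C@H:6]1[O:1][N:8]=[N:3]2`. A nitro group sits on C5, and C6, its neighbour in the six-membered ring, carries a hydrogen; the double bond of that ring joins these two carbons. In the other molecule, O1 and N3 are the two ends of a chain of three atoms, with N8 in the middle.

As drawn, from left to right, this step is a 1,3-dipolar cycloaddition of nitrous oxide to an alkene.

Partner A is `[N-:3]=[N+:8]=[O:1]`, which bears O1, N3 and N8, and partner B is `O=[N+]([O-])[C:5]1=[CH:6]CCCC1`, which bears C5 and C6.

Two bonds form, O1-C6 and N3-C5, and they close a ring of five atoms: O1, N8, N3, C5 and C6. O1-N8 and C6-C5 each drop to a single bond. The nitro group stays on C5 in the product. How long are the two new bonds at the saddle point?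

The optimised structure has 1.98 Å for O1-C6 and 2.03 Å for N3-C5 at the transition state. The product has O1-C6 measuring 1.45 Å at the product end of the path and N3-C5 measuring 1.48 Å.

Lengths alone leave open how much bonding has built up, and bond orders speak to that. By bond order is meant the Wiberg bond order in the IAO basis, by charge the IAO charge, at B3LYP-D3(BJ)/def2-SVP. The calculation has O1-C6 with a bond order of 0.39 at the transition state and N3-C5 with a bond order of 0.42. O1-C6 has covered 43% of the way to its product bond order, and N3-C5 has covered 44% of the way to its product bond order. Of the bonds already drawn, the structure has O1-N8 with a bond order of 1.36 and C6-C5 with a bond order of 1.37.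

Where does this point lie between the two ends of the path? On average the two forming bonds stand at 44% of their change in bond order, and the saddle point is central.

What motion carries the structure across the saddle point? It has a single imaginary frequency of 471i cm-1. Of the stretching of the two forming bonds in the imaginary mode, O1-C6 makes up 46%, and of the stretching of the two forming bonds in the imaginary mode, N3-C5 makes up 54%.

Which partner gives electrons on the way there? Partner B has given up 0.12 e of charge at the transition state, and partner A has taken up 0.12 e of charge at the transition state. Across the two pairs of frontier orbitals, the gap from the HOMO of partner A to the LUMO of partner B at B3LYP-D3(BJ)/def2-SVP, 7.1 eV, and the gap from the HOMO of partner B to the LUMO of partner A at B3LYP-D3(BJ)/def2-SVP, 7.1 eV, are about the same.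

Now the energies. Unless something else is named, an energy here is an electronic energy at ωB97M-V/def2-TZVP on geometries from B3LYP-D3(BJ)/def2-SVP in the gas phase and a barrier is counted from the separated molecules. How high is the step? The climb comes out as a 31.2 kcal/mol barrier in electronic energy above the separated molecules at ωB97M-V/def2-TZVP//B3LYP-D3(BJ)/def2-SVP in the gas phase.

What does it cost to bend each partner into its shape at the saddle point? The electronic distortion energy of partner B at B3LYP-D3(BJ)/def2-SVP in the gas phase, 12.2 kcal/mol, is smaller than that of partner A, 36.8 kcal/mol. The 36.8 kcal/mol of electronic energy to distort partner A, the 12.2 kcal/mol of electronic energy to distort partner B and the electronic interaction energy of -22.2 kcal/mol between them add up to the barrier of 26.8 kcal/mol in electronic energy above the separated molecules at B3LYP-D3(BJ)/def2-SVP in the gas phase.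

Where does the step end, once the new ring is closed? It ends with a reaction energy of -6.5 kcal/mol in electronic energy between the separate, relaxed molecules of the two sides at ωB97M-V/def2-TZVP//B3LYP-D3(BJ)/def2-SVP in the gas phase.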